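Look at this step: `CC(=O)OC[C:3]#[N+:5][CH-:1]/[CH:7]=[N:2]/C>>CC(=O)OC[c:3]1[n:2](C)[cH:7][cH:1][n:5]1`. As drawn, from left to right, this step is a ring closure of a C-imidoyl nitrile ylide to an imidazole.

Which bonds have to be made and broken? One bond has to be made, N2-C3, and the drawing has none that is broken outright. What do you have on the left? An open chain with two formal charges, a plus on N5 and a minus on C1. C3 is triply bonded to N5, N5 is singly bonded to C1, C1 is singly bonded to C7, and C7 is doubly bonded to N2. What sits at the two atoms of the new bond? C3 carries a methylene group, and the oxygen on that methylene belongs to an acetate ester; N2 carries a methyl group. C1 and C7 hold one hydrogen each. And on the right? You have a neutral imidazole, a five-membered ring with no formal charge in it. C7-N2 drops to a single bond, and C1-C7 rises to a double bond. C3-N5, triple on the left, is a ring bond on the right. In the product C3 is bonded to both N2 and N5. N2 has three partners, C3, C7 and the methyl carbon, while N5 has two, C1 and C3.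

Reaction energies are differences between the reactant and the product, each at its lowest located minimum; both levels are run on one set of geometries, from B3LYP-D3(BJ)/def2-SVP; all energies are electronic energies in the gas phase. From B3LYP-D3(BJ)/def2-SVP to ωB97M-V/def2-TZVP this step's reaction energy goes from -58.8 kcal/mol to -64.0 kcal/mol: a shift of -5.2 kcal/mol. For this class (77 counted steps), the median shift is -7.2 kcal/mol and eight of ten fall between -8.3 kcal/mol and -6.1 kcal/mol; among those counted, this step lies over that span. As to a further step of the class, the estimate of the reaction energy at ωB97M-V/def2-TZVP is the value at B3LYP-D3(BJ)/def2-SVP less 7.2 kcal/mol, allowing 1.1 kcal/mol, that span's farthest reach from its median; what the margin covers is the shift's spread among the counted steps, not the error of either level. Applied to this step, the rule turns -58.8 kcal/mol into -66.0 kcal/mol (less 7.2 kcal/mol); at ωB97M-V/def2-TZVP the calculation gives -64.0 kcal/mol; the difference, 2.0 kcal/mol, is outside the margin; if the 7.2 kcal/mol is left out, the gap comes to 5.2 kcal/mol.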